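`C=[N:6][CH2:9][CH:4](N)[OH:5]`

Four reacting atoms, C4, N6, C9 and O5, form the ring at the saddle point in which the bonds change, and the step as drawn is `C=[N:6][CH2:9][CH:4](N)[OH:5]>>C=[N:6][CH:4](N)[CH2:9][OH:5]`. This step is classed by the bonds that change in it: a carbon-nitrogen bond forms, a carbon-oxygen bond forms, a carbon-nitrogen bond breaks and a carbon-oxygen bond breaks; the other members are steps that start from one molecule, taken from two public data sets and computed anew, that share this pattern. Membership goes by the changing bonds and by which of them share an atom, not by what else the molecule bears; the largest member has 9 non-hydrogen atoms. The reactant is a neutral open chain of six non-hydrogen atoms. At one end a methylene carbon is joined by a double bond to N6, an imine nitrogen that carries no hydrogen. N6 has a single bond to C9, a carbon with two hydrogens, and C9 is bonded to C4. C4 carries one hydrogen, an amino group and the hydroxyl oxygen O5, which puts one nitrogen and one oxygen on the same carbon. Four different groups stand on C4, and the drawing gives no configuration there. In the step C4-O5 breaks, C9-N6 breaks, C4-N6 forms and C9-O5 forms. The product is again an open chain, and C4-N6 and C9-O5 are its new bonds. C4 now bears two nitrogens, the amino nitrogen and N6, beside its hydrogen and C9, while C9 is now a carbon with two hydrogens that bears the hydroxyl group. The two barriers told here count from the minimum at the reactant end of the path; in this class one molecule passes through the saddle point; all at B3LYP-D3(BJ)/def2-SVP, geometries and harmonic frequencies too, as an ideal gas at 298.15 K and 1 atm. The Gibbs free energy of activation is the electronic barrier plus the changes in zero-point energy and thermal enthalpy, plus the entropy term, which is minus the temperature times the change in entropy. For this step the calculation gives 87.6 kcal/mol in electronic energy and 83.3 kcal/mol in free energy: its correction is -4.3 kcal/mol. By itself the entropy term is -0.6 kcal/mol: on one molecule's way to the saddle point, translation and nearly all rotation stay as they were. 104 of this class's steps give a median correction of -4.1 kcal/mol; their middle four fifths span -5.5 kcal/mol to -2.4 kcal/mol; the step told here lies inside that range. The rule to carry over: electronic barrier less 4.1 kcal/mol gives the barrier in free energy, within 1.7 kcal/mol for at least four in five counted steps. Checked on this step itself: 83.5 kcal/mol from the rule, 83.3 kcal/mol from the calculation, a distance of 0.2 kcal/mol, inside the margin.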